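The step reads `[Pd:2]([Br:6])([CH2:5][CH2:3]c1c(c(cc2C[C@H](Oc12)C(O)=O)C)Cl)<-[P:4](C1CCCCC1)(C1CCCCC1)C1CCCCC1>>[PdH:2]<-1([Br:6])(<-[CH2:5]=[CH:3]1c1c(Cl)c(C)cc2C[C@@H](C(O)=O)Oc21)<-[P:4](C1CCCCC1)(C1CCCCC1)C1CCCCC1`. At the far end of the starting form stands a carboxylic acid group, attached to a ring carbon of a five-membered ring. That same ring carbon also carries the ring oxygen, and a methylene group on its other side completes the path back to a benzene ring, with which the five-membered ring shares an edge. The benzene ring carries a chlorine and a methyl group on neighbouring carbons. The chlorine-bearing carbon stands next to the ring carbon that bonds to C3, and the oxygen-bearing carbon flanks that ring carbon on its other side. From the benzene ring the path runs to C3, which carries H3, then on to C5, a methylene carbon, and it ends at the metal, Pd2. The change drawn is a beta-hydride elimination at palladium. The ligands on Pd2 at the start include tricyclohexylphosphine and bromide. Behind both energies and geometries stands OrbMol v2 (a neural network potential). As drawn, Pd2-H3 forms, and C3-H3 breaks; C3 joins Pd2 as part of the bound alkene. At the start H3 and C3 are held by Pd2 in an agostic contact, which the drawing leaves out.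

The drawing leaves several matters open. How far has H3 left C3 by the top, and how firmly does the metal hold C3 along the way? Does the link between C3 and C5 reach the length of an alkene bond, and at which point? What becomes of the ligands around Pd2? What does the climb cost, and where does the final form lie against the start?

The distances at the three points come first. C3-H3 is 1.19 Å at the outset and 1.60 Å at the top; at the top Pd2-H3 is 1.55 Å, at the finish 1.52 Å. Pd2-C3 is 2.32 Å at the outset and 2.23 Å at the top. Pd2-C5 goes from 2.01 Å through 2.13 Å at the top to 2.33 Å. At the outset C5-C3 is 1.49 Å, at the top 1.41 Å, at the finish 1.36 Å. At the top Pd2-P4 stands at 2.32 Å; it is 2.39 Å at the outset and 2.25 Å at the finish. At the start C5 stands across Pd2 from P4, at the end the former H3 from Br6; forms with the ligands rearranged were not computed. OrbMol v2 approximates ωB97M-V/def2-TZVPD; a small network taught at this level on like steps corrected the electronic energies. Pd2-Br6 goes from 2.46 Å through 2.51 Å at the top to 2.55 Å. Barriers count from the starting form, in gas-phase electronic energy. The forward passage takes a climb of 2.4 kcal/mol to the saddle point. The barrier belongs to a single initial conformer. Counted from the start, the final form is 3.4 kcal/mol lower. One barrier of the step, forward or back, lies near the method's error. Zero-point energy is not part of the electronic energies, while a hydrogen moves in this step.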